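`FC=[C:6]=[O:3].O=[C:8]=[CH:5]Br`

A fluorine atom sits on the terminal carbon of fluoroketene, `FC=[C:6]=[O:3]`, next to the inner carbon C6, which carries the oxygen O3. A bromine atom and a hydrogen atom sit on the terminal carbon C5 of bromoketene, `O=[C:8]=[CH:5]Br`, next to the inner carbon C8, which carries an unlabelled oxygen. The reaction as drawn is `FC=[C:6]=[O:3].O=[C:8]=[CH:5]Br>>O=[C:8]1[O:3]/[C:6](=C/F)[C@@H:5]1Br`. As drawn, from left to right, this step is a [2+2] cycloaddition of two ketenes to a 4-alkylidene beta-lactone (the diketene type). Each reactant is a chain of two cumulated double bonds, carbon to carbon and then carbon to oxygen. In fluoroketene, C6 has two neighbours, the fluorine-bearing carbon and O3; in bromoketene, C8 has two neighbours, C5 and its oxygen. The atoms that react come from the C6-O3 double bond of one molecule and the C5-C8 double bond of the other. C5-C6 forms, a new carbon-carbon bond from the inner carbon of fluoroketene to the bromine-bearing carbon of bromoketene. C8-O3 forms, a new carbon-oxygen bond from the oxygen of fluoroketene to the inner carbon of bromoketene. C5-C8 drops to a single bond, and C6-O3 drops to a single bond. No atom leaves either molecule. The carbon-carbon double bond of fluoroketene and the carbon-oxygen double bond of bromoketene stay in place. The product has a four-membered ring. In that ring, C8 is a lactone carbonyl carbon bonded to O3, C6 bears an exocyclic fluoromethylidene group, and C5 bears the hydrogen and the bromine and is drawn as a stereocentre. The geometries come from B3LYP-D3(BJ)/def2-SVP; the barriers, electronic energies in the gas phase, count from the separated molecules. Between B3LYP/def2-SVP and B3LYP-D3(BJ)/def2-SVP this step's barrier moves by -4.8 kcal/mol: from 14.1 kcal/mol to 9.3 kcal/mol. For that change the class's median is -6.1 kcal/mol over 266 steps computed alike; eight of ten lie between -7.6 kcal/mol and -4.8 kcal/mol; this step lies at the upper edge of that span. What to allow for on a next step of this class computed alike: 1.5 kcal/mol around the barrier at B3LYP/def2-SVP with the class's median added, as in eight of ten or more of these steps. This step's own sum, 8.0 kcal/mol, misses its barrier at B3LYP-D3(BJ)/def2-SVP by 1.3 kcal/mol: within the allowance.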